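In the reaction `CC(=O)[C@H:4]1[CH:1]=[CH:5][CH2:8][O:3][S@:2]1=O>>CC(=O)/[CH:4]=[CH:1]\[CH:5]=[CH2:8].O=[S:2]=[O:3]` the acetyl group sits on C4, a ring carbon that also bears one hydrogen and is bonded to S2 and C1. S2 bears a doubly bonded oxygen outside the ring, beside its ring bonds to C4 and O3. C1 and C5 are the two alkene carbons, each with one hydrogen, and C1 stands next to the acetyl-bearing C4. C8 is a methylene group between C5 and O3 and carries no substituent. The reactant `CC(=O)[C@H:4]1[CH:1]=[CH:5][CH2:8][O:3][S@:2]1=O` is a six-membered ring of C4, C1, C5, C8, O3 and S2, with a defined configuration at C4 and at S2. The products are `[CH2:8]=[CH:5]/[CH:1]=[CH:4]\C(C)=O`, a chain of the four carbons C4, C1, C5 and C8 with the acetyl group on C4 and a methylene end at C8, and `O=[S:2]=[O:3]`, which holds S2 and O3.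

As drawn, from left to right, this step is a retro-hetero-Diels-Alder loss of sulfur dioxide from a sultine to a diene.

Two bonds break in this step: C4-S2 and C8-O3. The ring thereby comes apart into two molecules, with the four carbons on one side and S2 with O3 on the other. No bond is drawn as forming between atoms that were unbonded in the reactant; the carbon chain changes by a shift of its double bonds. C4-C1 rises to a double bond, and C5-C8 rises to a double bond. C1-C5, the double bond of the ring, drops to a single bond. O3-S2 rises to a double bond, and S2 keeps its other oxygen, which gives sulfur dioxide. The acetyl group stays on C4 and its carbonyl group is drawn alike on both sides. C4 keeps its hydrogen and C8 remains a methylene carbon. In the diene, the acetyl group and C5 are drawn cis across C4-C1. C4 starts with four different neighbours and ends doubly bonded, and S2 ends with two equal oxygens, so neither remains a stereocentre. At the saddle point the reacting atoms form a ring of six atoms; the shape is exo and s-cis, the oxygen of the acetyl carbonyl lying on the same side of its bond to C4 as the forming double bond C4-C1. The path of this step runs from that saddle point down to both ends.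

Energies are electronic, at B3LYP-D3(BJ)/def2-SVP in the gas phase, counted from the minimum at the reactant end of the path; how far a bond has come means the share made of its change in Wiberg bond order between the path's two ends. This step's barrier is 16.6 kcal/mol and its reaction energy +5.9 kcal/mol. The saddle point has C4-S2 at 2.49 Å (bond order 0.31) and C8-O3 at 1.94 Å (bond order 0.41). On the mean the two breaking bonds have come 58% of their way at the saddle point; the 276 steps of its class computed alike show a median of 55%, eight of ten between 53% and 57%: this step lies at the upper edge of that span, within a point of its end. Of these steps the half with a reaction energy of +7.3 kcal/mol or under has its saddle points at a median of 54%, the other half at 56%: in this class the bonds have come less far at the saddle points of the less uphill steps; this step is of the less uphill half. Its class beside two others computed alike, in the order of their median reaction energies; each gives that median and the median of how far the bonds have come at the saddle points: 44 steps of the kind an uncatalysed four-centre hydrosilylation of a carbonyl group: -36.5 kcal/mol, 42%; 48 steps of the kind an uncatalysed four-centre hydrosilylation of an imine: -28.6 kcal/mol, 46%; this step's own class, 276 steps: +7.3 kcal/mol, 55%. In this step's class the bonds have come within 2 points of the class's median in eight of ten or more of the steps: so much to allow for on a next step of the class; less far the less uphill that next step is.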